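The bonds to be made and broken can be read straight from the drawing: `C[C:1](C)=[CH:5][CH2:4][S@:3](C)=[N:8]C(=O)C(F)F>>C[C:1](C)([CH:5]=[CH2:4])[N:8](C(=O)C(F)F)[S:3]C`. C1-N8 forms, joining the nitrogen to the carbon that bears the two methyl groups. C4-S3 breaks, which cuts the sulfur away from the methylene carbon at the other end of the three-carbon chain. In the same step, C5-C4 rises to a double bond, and C1-C5 and S3-N8 each drop to a single bond. The nitrogen keeps its sulfur and its difluoroacetyl group, and the sulfur keeps its methyl group. The step drawn here, read from left to right, is a [2,3] rearrangement of an allyl sulfilimine to an N-allyl sulfenamide.

What I want to know is how high this step sits, and how much that number depends on the level named beside it. The saddle point and the minima on both sides were optimised at B3LYP-D3(BJ)/def2-SVP, and every other level here is a single point on those structures. How far does each change of level shift the barrier? What is the barrier at each level? And what does each level give for the reaction energy? What follows is electronic energy at B3LYP-D3(BJ)/def2-SVP in the gas phase, with each barrier counted from the reactant at its lowest located minimum, wherever nothing else is named.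

I take the shifts before the barriers themselves. Set against B3LYP-D3(BJ)/def2-SVP, PBE0-D3(BJ)/def2-TZVP//B3LYP-D3(BJ)/def2-SVP raises the barrier, counted from the reactant at its lowest located minimum, by 5.3 kcal/mol; both barriers are in electronic energy in the gas phase. Three single points remain. Taking the first of them, set against B3LYP-D3(BJ)/def2-SVP, ωB97X-D/def2-SVP//B3LYP-D3(BJ)/def2-SVP raises the barrier, counted from the reactant at its lowest located minimum, by 5.4 kcal/mol; both barriers are in electronic energy in the gas phase. For the second of the three, set against B3LYP-D3(BJ)/def2-SVP, ωB97X-D/def2-TZVP//B3LYP-D3(BJ)/def2-SVP raises the barrier, counted from the reactant at its lowest located minimum, by 8.1 kcal/mol; both barriers are in electronic energy in the gas phase. And for the third, set against B3LYP-D3(BJ)/def2-SVP, ωB97X-D/6-311+G(d,p)//B3LYP-D3(BJ)/def2-SVP raises the barrier, counted from the reactant at its lowest located minimum, by 6.5 kcal/mol; both barriers are in electronic energy in the gas phase.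

Now the barriers, in the same order, beginning with the level of the geometry. The reactant faces a barrier that comes to 14.8 kcal/mol in electronic energy above the reactant at its lowest located minimum at B3LYP-D3(BJ)/def2-SVP in the gas phase. Next comes a barrier that comes to 20.1 kcal/mol in electronic energy above the reactant at its lowest located minimum at PBE0-D3(BJ)/def2-TZVP//B3LYP-D3(BJ)/def2-SVP in the gas phase. The first of the three remaining single points brings a barrier that comes to 20.2 kcal/mol in electronic energy above the reactant at its lowest located minimum at ωB97X-D/def2-SVP//B3LYP-D3(BJ)/def2-SVP in the gas phase. The second brings a barrier that comes to 22.9 kcal/mol in electronic energy above the reactant at its lowest located minimum at ωB97X-D/def2-TZVP//B3LYP-D3(BJ)/def2-SVP in the gas phase. The third brings a barrier that comes to 21.3 kcal/mol in electronic energy above the reactant at its lowest located minimum at ωB97X-D/6-311+G(d,p)//B3LYP-D3(BJ)/def2-SVP in the gas phase.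

What about the two ends of the step? The product has a terminal alkene on C1, and C1 also carries the nitrogen and both methyl groups. The starting figure for this change is a reaction energy that comes to -15.0 kcal/mol in electronic energy between the reactant and the product, each at its lowest located minimum at B3LYP-D3(BJ)/def2-SVP in the gas phase. Next comes a reaction energy that comes to -5.9 kcal/mol in electronic energy between the reactant and the product, each at its lowest located minimum at PBE0-D3(BJ)/def2-TZVP//B3LYP-D3(BJ)/def2-SVP in the gas phase. The first of the other three brings a reaction energy that comes to -17.3 kcal/mol in electronic energy between the reactant and the product, each at its lowest located minimum at ωB97X-D/def2-SVP//B3LYP-D3(BJ)/def2-SVP in the gas phase. The second brings a reaction energy that comes to -7.9 kcal/mol in electronic energy between the reactant and the product, each at its lowest located minimum at ωB97X-D/def2-TZVP//B3LYP-D3(BJ)/def2-SVP in the gas phase. The third brings a reaction energy that comes to -12.7 kcal/mol in electronic energy between the reactant and the product, each at its lowest located minimum at ωB97X-D/6-311+G(d,p)//B3LYP-D3(BJ)/def2-SVP in the gas phase.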